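`CC(=O)[N-:2][N+:7](C)=[CH2:6].N#CC[CH:9]=[CH2:8]`

How do I read this step from its structures, and what does its barrier come to in two kinds of calculation?

An acetyl group sits on N2 and a methyl group on N7 in the reaction as drawn, `CC(=O)[N-:2][N+:7](C)=[CH2:6].N#CC[CH:9]=[CH2:8]>>CC(=O)[N:2]1[N:7](C)[CH2:6][C@@H:9](CC#N)[CH2:8]1`. The step drawn here, read from left to right, is a 1,3-dipolar cycloaddition of an azomethine imine to an alkene.

Take the two molecules on the left one at a time. The azomethine imine `CC(=O)[N-:2][N+:7](C)=[CH2:6]` is a chain of three atoms, N2, N7 and C6. N2 carries the formal negative charge and is joined to the carbonyl carbon of the acetyl group. N7 carries the formal positive charge and bears its methyl group; it is joined to N2 by a single bond and to C6 by a double bond. C6 is a methylene end with two hydrogens and no substituent.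

The alkene `N#CC[CH:9]=[CH2:8]` offers two reacting atoms. C8 is its methylene end, with two hydrogens. C9 bears one hydrogen and a cyanomethyl group, which places the cyano group one carbon away from C9.

Two bonds form. C6-C9 joins the methylene end of the azomethine imine to the substituted alkene carbon, and N2-C8 joins the negatively charged nitrogen to the methylene end of the alkene. C6-N7 drops to a single bond, and C9-C8 drops to a single bond. The transition state of this step has the exo shape.

The product `CC(=O)[N:2]1[N:7](C)[CH2:6][C@@H:9](CC#N)[CH2:8]1` is neutral and holds a new five-membered ring of N2, N7, C6, C9 and C8. In that ring N2 bears the acetyl group, and C9 is a stereocentre bearing the cyanomethyl group.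

Barriers from the separated molecules, in electronic energy, in the gas phase, on geometries optimised at B3LYP-D3(BJ)/def2-SVP. At B3LYP-D3(BJ)/def2-SVP this step's barrier is 6.1 kcal/mol, at ωB97M-V/def2-TZVP 11.6 kcal/mol: a move by +5.5 kcal/mol. For that change the class's median is +5.7 kcal/mol over 95 steps computed alike; eight of ten lie between +5.0 kcal/mol and +7.1 kcal/mol; this step lies inside that span. In eight of ten or more of these steps the class's median, added to the barrier at B3LYP-D3(BJ)/def2-SVP, gave the barrier at ωB97M-V/def2-TZVP to within 1.4 kcal/mol: on a next step of the class computed alike allow for that much. On this step itself 6.1 kcal/mol with the median added gives 11.8 kcal/mol, 0.2 kcal/mol from the 11.6 kcal/mol at ωB97M-V/def2-TZVP: within that allowance; with nothing added the two barriers lie 5.5 kcal/mol apart; this step is itself among the 95 steps counted.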